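`C/[N:5]=[N+:1](\C)[N-:4]C(=O)C(F)(F)F.CC[C:7]#[C:2]C>>CC[C:7]1=[C:2](C)[N:4](C(=O)C(F)(F)F)[N:1](C)[N:5]1C`

`CC(=O)[N-:4]/[N+:1](C)=[N:5]/C.CC[C:7]#[C:2]C>>CC[C:7]1=[C:2](C)[N:4](C(C)=O)[N:1](C)[N:5]1C`

The pair shown is made of two reactions of a single class: from left to right as drawn, a 1,3-dipolar cycloaddition of an azimine to an alkyne each time.

The two structures differ at one place: the group on N4 is trifluoroacetyl in the trifluoroacetyl member and acetyl in the acetyl member, where three hydrogen atoms replace the three fluorine atoms. The left-hand side of each reaction holds two separate molecules. One is the azimine, an open chain of three nitrogen atoms, N5, N1 and N4, with a methyl group on N5, a methyl group on N1 and the varied group on N4; N1 carries a formal positive charge and N4 a formal negative charge. The other is the alkyne, with a methyl group on C2 and an ethyl group on C7. The right-hand side holds one molecule, free of formal charges, with a five-membered ring of C7, C2, N4, N1 and N5. It has two bonds that the left-hand side lacks, N5-C7 and N4-C2, which join the ends of the nitrogen chain to the alkyne carbons. No connection between two atoms is lost: the N5-N1 double bond drops to a single bond, and C7-C2, drawn triple on the left, is drawn double on the right. On each side the varied group stands directly on an atom whose bonds change, bonded to N4 through its carbonyl carbon: on the left at the negatively charged end of the chain, on the right at the ring nitrogen bonded to C2.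

Neither the kind of energy nor the medium changes: each number is an electronic reaction energy in the gas phase; the same structures, those optimised at B3LYP-D3(BJ)/def2-SVP, are used at both levels; both reaction energies are defined alike: the difference between the separate, relaxed molecules of the two sides, with the left-hand side subtracted; a difference of 1.0 kcal/mol or less is too close to call; above that, the lower reaction energy is the more negative or less positive one. Taken at M06-2X/def2-TZVP, the reaction energy is -57.9 kcal/mol in the trifluoroacetyl member's case and -56.5 kcal/mol in the acetyl member's: a difference of 1.4 kcal/mol, and the trifluoroacetyl member lies lower. At ωB97M-V/def2-TZVP the trifluoroacetyl member shows a reaction energy of -61.5 kcal/mol, the acetyl member one of -59.6 kcal/mol; the trifluoroacetyl member's reaction energy is the lower of the two, by 1.9 kcal/mol. On paper, the acetyl member's reaction forwards and the trifluoroacetyl member's backwards add up to an exchange, whose energy is the acetyl member's reaction energy less the trifluoroacetyl member's. The step from M06-2X/def2-TZVP to ωB97M-V/def2-TZVP changes the reaction energy of the trifluoroacetyl member by -3.6 kcal/mol and that of the acetyl member by -3.1 kcal/mol; the difference reads +1.4 kcal/mol at M06-2X/def2-TZVP and +1.9 kcal/mol at ωB97M-V/def2-TZVP and so changes by 0.5 kcal/mol. In this class, where 570 pairs of 377 reactions are counted, a pair's difference changes by a median of 0.3 kcal/mol, against 2.8 kcal/mol for a reaction energy alone, both as sizes; in eight pairs out of ten the change is 0.7 kcal/mol or less; of 473 pairs with a lower member at M06-2X/def2-TZVP, that member is still the lower at ωB97M-V/def2-TZVP in 444, the other one in none, and the call is too close in 29; this pair was itself counted. If the pair is a new one of this class, take the difference at ωB97M-V/def2-TZVP to be its value at M06-2X/def2-TZVP: within 0.7 kcal/mol of that value eight times out of ten; in 444 of the 473 ranked pairs the lower member stays the same; single reaction energies are shifted at least twice as much, 2.8 kcal/mol against 0.3 kcal/mol in the median; what is measured is the change of level, not the error of either level. The rule, applied to this pair, misses by 0.5 kcal/mol, within the 0.7 kcal/mol allowed; at M06-2X/def2-TZVP as at ωB97M-V/def2-TZVP, the lower reaction energy belongs to the trifluoroacetyl member.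

How often such an estimate holds was counted on some computed cases of the class; for further cases it may hold less often.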